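Notes to self on the addition of `C=NO` to `O/C=C/O`. What the forecaster could see: the two reactants, the single product `C=NC(O)C(O)O`, the list of bonds that change, and the level and medium. What it could not see: any energy, any length, any bond order of the calculation.

The labelled reaction is `O/[CH:3]=[CH:6]/O.C=[N:5][OH:8]>>C=[N:5][CH:6](O)[CH:3](O)[OH:8]`. Read off the drawing, C6-N5 forms and C3-O8 forms, while O8-N5 breaks. C6-C3 is a double bond in the reactant and drops to a single bond in the product. The four labelled atoms make a ring of four at the saddle point. Both alkene carbons carry a hydroxyl group, and O8 carries a hydrogen on both sides of the equation.

Now the forecast. The forecaster reasoned that a four-centre addition of a single bond across a double bond is orbitally awkward, so it expected this to make the barrier high. It thought the hydroxyl groups on the alkene would make that partner a good donor toward the weak nitrogen-oxygen bond. It expected this help to bring the barrier below what a fully forbidden step would cost. On the geometry, the forecaster argued that an energy-releasing step should reach its saddle point with the new bonds still undeveloped, but that the four-membered arrangement would force the partners close. From that it guessed both forming distances, with the carbon-nitrogen contact expected to be the longer of the two. Weighing the two effects, the forecaster judged that the transition state would be central.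

Next, the geometry that the calculation gives. The saddle point shows 1.87 Å for C6-N5 and 2.08 Å for C3-O8 and 1.78 Å for O8-N5 at the transition state. The guess that the carbon-nitrogen contact would be the longer of the two forming distances does not hold. For the electronic side of that picture, the bond orders are of Wiberg's kind, in the IAO basis and the charges are IAO charges, at B3LYP-D3(BJ)/def2-SVP on the data set's geometries. The calculation gives a bond order of 0.57 for C6-N5 at the transition state, a bond order of 0.30 for C3-O8 and a bond order of 0.61 for O8-N5. The former double bond is there with a bond order of 1.21 for C6-C3. On how far each new bond has come: C6-N5 has made 56% of its change in bond order, and C3-O8 has made 31% of its change in bond order. For the breaking bond, O8-N5 has made 42% of its change in bond order. As an overall figure, on average the three forming and breaking bonds stand at 43% of their change in bond order. Comparing the two new bonds: at the transition state, C3-O8 is less advanced than C6-N5.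

Now the energies. A word on convention: energies are given in electronic energy at B3LYP-D3/TZVP in the gas phase, unless something else is named, and a barrier is counted from the separate reactants, each as the data set optimised it on its own. The energies are the RGD1 data set's own, at B3LYP-D3/TZVP; the set assigned the saddle point to this reaction with a trained classifier and reports no path followed from it at a DFT level; bond orders and charges are ours, at B3LYP-D3(BJ)/def2-SVP on the data set's geometries. The calculation gives a barrier of 57.1 kcal/mol in electronic energy at B3LYP-D3/TZVP in the gas phase (above the separate reactants, each as the data set optimised it on its own). For the two sides it gives a reaction energy of -58.1 kcal/mol in electronic energy at B3LYP-D3/TZVP in the gas phase (between the molecules of the two sides, each as the data set optimised it on its own). For the way back the calculation gives a 115.2 kcal/mol reverse barrier in electronic energy at B3LYP-D3/TZVP in the gas phase (above the product as the data set optimised it on its own).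

Verdicts, item by item, so I can look them up later. On the barrier: the blind forecast of 42.0 kcal/mol for the barrier in electronic energy at B3LYP-D3/TZVP in the gas phase (above the separate reactants, each as the data set optimised it on its own) came out 15.1 kcal/mol too low. On the carbon-nitrogen distance: the blind forecast of 2.05 Å for C6-N5 at the transition state came out 0.18 Å too long. On the carbon-oxygen distance: the forecast of 1.95 Å for C3-O8 came out 0.13 Å too short, which counts as a hit. On the look of the saddle point: the blind forecast that the transition state would be central holds: the transition state is central.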